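Look at the two molecules with me, the way somebody without a computer had to. The forecaster thought at once of a double hydrogen transfer. It pictured one hydrogen leaving carbon as a hydride-like fragment, while the other would leave oxygen as a proton. Here are the structures: partner A is `[CH3:4][OH:9]`, which bears H9, C4, H4 and O9, and partner B is `[H]/N=N\[C:7](C)=[N:5]\[H]`, which bears N5 and C7. You can read the bookkeeping off the drawing. C4-H4 breaks and O9-H9 breaks on the alcohol side. H4-C7 forms and H9-N5 forms on the other side. What is left behind is `[CH2:4]=[O:9]`, and the hydrogenated product is `[H]/N=N\[CH:7](C)[NH2:5]`. The six reacting atoms O9, C4, H4, C7, N5 and H9 close a ring at the transition state.

How did the forecaster get from there to a barrier? The forecaster reasoned that C7 should be hungry for hydride, since it sits between the azo group and the imine nitrogen. The methyl group on C7 was expected to work against this somewhat. The forecaster judged the alcohol to be a poor hydride source, so the carbon-to-carbon leg was expected to be the costly part. An uncatalysed exchange between two neutral molecules should, the forecaster argued, cost more than a catalysed hydrogenation would. The forecaster thought it would still cost less than a thermal hydride shift that has no proton relay to help.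

And the geometry? The forecaster reasoned that C7 would have to collect negative charge before N5 could be basic enough to take the proton. The bond from C4 to H4 was therefore expected to be clearly stretched at the saddle point, while the bond from O9 to H9 was expected to be only moderately elongated. With both bonds partly broken, the forecaster concluded that the transition state would lie in the middle of the path.

Now follow the calculation, geometry to begin with. The alcohol's carbon-hydrogen bond starts from a C4-H4 distance of 1.11 Å at the reactant end of the path, and the optimised saddle point has a C4-H4 distance of 1.28 Å at the transition state. The forecast of 1.35 Å for C4-H4 was 0.07 Å too long, which counts as a hit. What about the hydroxyl hydrogen? Its bond begins with an O9-H9 distance of 0.98 Å at the reactant end of the path and reaches an O9-H9 distance of 1.31 Å at the transition state. For this second length, the forecast of 1.15 Å for O9-H9 was 0.16 Å too short. On the receiving side you find an H4-C7 distance of 1.49 Å and an H9-N5 distance of 1.18 Å.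

How far has each bond come? A word on definitions: bond orders are Wiberg bond orders in the IAO basis and charges are IAO charges, at B3LYP-D3(BJ)/def2-SVP. For the two bonds of the alcohol, the bond order of C4-H4 at the transition state, 0.57, is larger than that of O9-H9, 0.34. For the two new bonds, the bond order of H9-N5 at the transition state, 0.56, is larger than that of H4-C7, 0.33. So the guess that the hydride would move ahead of the proton does not hold: the proton is further along. Across all of them, the four forming and breaking bonds have made 48% of their change in bond order on average at the transition state, and the computed structure carries a synchronicity of 0.86 at the transition state. As to where the saddle point lies on the path: the blind forecast that the transition state would be central holds: the saddle point is central.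

You may also ask what it costs to bend each molecule into shape. Before any energy, note the convention: energies are given in electronic energy at ωB97M-V/def2-TZVP//B3LYP-D3(BJ)/def2-SVP in the gas phase, unless something else is named, and a barrier is counted from the complex of the two partners. In the decomposition, the 55.1 kcal/mol of electronic energy to distort partner A, the 11.7 kcal/mol of electronic energy to distort partner B and the electronic interaction energy of -46.0 kcal/mol between them add up to the barrier of 20.8 kcal/mol in electronic energy above the separated molecules at B3LYP-D3(BJ)/def2-SVP in the gas phase.

The two ends of the path are linked by a reaction energy in electronic energy between the minima at the two ends of the path at ωB97M-V/def2-TZVP//B3LYP-D3(BJ)/def2-SVP in the gas phase that comes to -1.3 kcal/mol. How high is the climb between them? The calculation finds a 37.5 kcal/mol barrier in electronic energy above the complex of the two partners at ωB97M-V/def2-TZVP//B3LYP-D3(BJ)/def2-SVP in the gas phase. The blind forecast of 33.0 kcal/mol for the barrier in electronic energy above the complex of the two partners at ωB97M-V/def2-TZVP//B3LYP-D3(BJ)/def2-SVP in the gas phase was 4.5 kcal/mol too low.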